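What bonds change in this step, and what do its barrier at two levels of theory and the barriers of its class give for a next step of that class?

In `[H]/[O+:7]=[C-:2]/[CH:4](O)/[C:5](N)=C\C>>C/C=[C:5](N)\[C:2]([OH:7])=[CH:4]\O`, the reactant has a formal negative charge on C2, which is doubly bonded to O7; O7 carries a formal positive charge and one hydrogen. C4, the neighbour of C2, bears a hydroxyl group and one hydrogen, and C5, the neighbour of C4, bears an amino group and a double bond to a carbon with a methyl group. What changes in this step is this: a carbon-carbon bond forms, a carbon-carbon bond breaks, a carbon-carbon single bond becomes a double bond and a carbon-oxygen double bond becomes a single bond; the class of this step holds steps that start from one molecule, taken from a public data set and computed anew, that share one pattern of such changes with it. Of a structure only the changing bonds, and which of them have an atom in common, decide on membership; 10 non-hydrogen atoms is the largest member's size.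

The reactant is one open-chain molecule, and C5 with its amino group and its double bond passes from C4 to the neighbouring C2. C2-C5 forms and C5-C4 breaks. C2-O7 drops to a single bond, and C2-C4 rises to a double bond. At the saddle point, three of the four labelled atoms form a ring and the fourth lies outside it. The product is neutral as drawn, with a hydroxyl group on each end of the new C2-C4 double bond, and C2 now bears C5.

Gas phase, electronic energies, barriers from the minimum at the reactant end of the path; the geometries come from B3LYP-D3(BJ)/def2-SVP. This step's barrier is 14.2 kcal/mol at M06-2X/def2-TZVP and 16.1 kcal/mol at ωB97M-V/def2-TZVP: it moves by +1.9 kcal/mol. Its class, 62 steps computed alike, has a median of +1.8 kcal/mol for that change, with eight of ten from +1.2 kcal/mol to +3.1 kcal/mol: this step lies inside that span. For a next step of this class computed alike, add the class's median to its barrier at M06-2X/def2-TZVP and allow 1.3 kcal/mol either way for the barrier at ωB97M-V/def2-TZVP: of the steps counted, eight of ten or more bear that out. For this step the sum of 14.2 kcal/mol and the median is 16.0 kcal/mol; the barrier at ωB97M-V/def2-TZVP is 16.1 kcal/mol, 0.1 kcal/mol away, within the allowance; without the median the distance is 1.9 kcal/mol. This step is itself among the 62 steps counted.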